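The forecaster in this case could see the structures of reactant and products, the bonds that change, the level, the medium and the question put to it. It could see no number of the calculation, neither an energy nor a distance. The step as drawn is `Cc1ccc(-c2ccc(-[c:6]3[n:1][n:3][n:5](C)[n:8]3)o2)cc1>>Cc1ccc(-c2ccc([C:6]#[N+:8][N-:5]C)o2)cc1.[N:1]#[N:3]`. The step drawn here, read from left to right, is a loss of dinitrogen from a 2,5-disubstituted tetrazole to a nitrile imine.

On the left stands one five-membered ring, made of C6, N1, N3, N5 and N8 in that order around the cycle. N5 carries the methyl group. C6 carries a furan ring, and that furan bears a tolyl group at its other carbon next to oxygen. On the right, N1 and N3 have left as `[N:1]#[N:3]`, and the chain of C6, N8 and N5 remains on the furan. That chain is drawn with a triple bond between C6 and N8, a formal positive charge on N8 and a formal negative charge on N5, and the methyl group stays on N5. Two bonds of the ring break as drawn, C6-N1 and N5-N3. The drawing does not tell a reader what this costs, how long the two bonds are at the top of the path, or where on the path that top lies.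

The forecaster reasoned that the ring would pay the cost of opening before the gain from the dinitrogen triple bond could arrive. It expected the furan on C6 to share the separated charge of the developing dipole and to lower the barrier somewhat. The methyl group on N5 should matter little. The forecaster guessed one figure for the barrier from these points. The forecaster reasoned that bond breaking should be advanced before the stabilizing features of the products appeared, and it concluded that the transition state would be late. Both breaking bonds should be stretched beyond their ring values. The forecaster reasoned that C6-N1 should be the longer of the two, since a carbon-nitrogen ring bond would be the weaker and carbon the larger atom, but the first premise is mistaken: a carbon-nitrogen bond is generally stronger than a comparable nitrogen-nitrogen bond. The forecaster guessed a distance for each bond.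

How high is the climb? Barriers are counted from the minimum at the reactant end of the path; unless something else is named they are given in electronic energy, in the gas phase, at ωB97X-D/def2-TZVP//B3LYP-D3(BJ)/def2-SVP. In the calculation, on the geometries optimised at B3LYP-D3(BJ)/def2-SVP, the saddle point's and those of the minima on both sides, the barrier in electronic energy above the minimum at the reactant end of the path in the gas phase comes to 43.4 kcal/mol at B3LYP-D3(BJ)/def2-SVP, 41.7 kcal/mol at B3LYP-D3(BJ)/6-31G(d), 51.9 kcal/mol at M06-2X/6-31G(d), 54.9 kcal/mol at ωB97X-D/def2-SVP and 51.4 kcal/mol at ωB97X-D/def2-TZVP. The blind forecast of 40.0 kcal/mol for the barrier in electronic energy above the minimum at the reactant end of the path at ωB97X-D/def2-TZVP//B3LYP-D3(BJ)/def2-SVP in the gas phase was 11.4 kcal/mol too low. The far end of the path comes next, with a reaction energy in electronic energy between the minima at the two ends of the path at ωB97X-D/def2-TZVP//B3LYP-D3(BJ)/def2-SVP in the gas phase that comes to 23.7 kcal/mol.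

Now the geometry. The ring of the optimised structure has C6-N1 measuring 1.36 Å at the reactant end of the path. The stretch carries this bond to C6-N1 measuring 1.81 Å at the transition state. The forecast of 2.08 Å for C6-N1 was 0.27 Å too long. The nitrogen-nitrogen bond that breaks starts from N5-N3 measuring 1.33 Å at the reactant end of the path. Its stretch reaches N5-N3 measuring 2.10 Å at the transition state. The forecast of 1.95 Å for N5-N3 was 0.15 Å too short, which counts as a hit. The guess that C6-N1 would be the longer of the two at the transition state does not hold: N5-N3 is the longer.

How far have the bonds come at the top? By bond order is meant the Wiberg bond order in the IAO basis, by charge the IAO charge, at B3LYP-D3(BJ)/def2-SVP. The two breaking bonds stand at C6-N1 with a bond order of 0.53 at the transition state and N5-N3 with a bond order of 0.37. Inside the two fragments stand C6-N8 with a bond order of 1.81, N3-N1 with a bond order of 2.48 and N8-N5 with a bond order of 1.42. The charges on the ring nitrogens have moved as well, from 0.15 e on N5 at the reactant end of the path to -0.15 e on N5 at the transition state. Beside this pair stands the one from -0.22 e on N1 at the reactant end of the path to -0.07 e on N1 at the transition state.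

The path runs in one stage. C6-N1 has covered 60% of the way to its product bond order at the transition state. N5-N3 has covered 72% of the way to its product bond order. The two breaking bonds have made 66% of their change in bond order on average. The blind forecast that the transition state would be late holds: the saddle point is late.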